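Look at the drawing and start with the groups on the reacting atoms: `C[CH2:8][C:7](C)(NO[CH:9]=[O:2])[OH:6]>>C[CH2:8][CH:9](ON[C:7](C)=[O:6])[OH:2]`. On the left, C7 carries a hydroxyl group, O6-H6, and an ethyl group joined through its methylene carbon C8, while a formyl group, C9 double-bonded to O2, sits at the other end of the chain. The steps classed with this one are steps that start from one molecule, taken from two public data sets and computed anew; they share one pattern of bonds with it: a carbon-carbon bond forms, a hydrogen-oxygen bond forms, a carbon-carbon bond breaks, a hydrogen-oxygen bond breaks, a carbon-oxygen single bond becomes a double bond and a carbon-oxygen double bond becomes a single bond. The class takes in which changing bonds share an atom and leaves out all else in a structure; in size the members go up to 10 non-hydrogen atoms. What else does the reactant hold? C7 also bears a methyl group and a nitrogen, giving it four groups and no hydrogen. That nitrogen carries one hydrogen and is bonded to an oxygen, and this oxygen carries C9, which has a hydrogen of its own. Which bonds change? C8-C7 breaks and C9-C8 forms, and the ethyl group is now on the formyl carbon. O6-H6 breaks and O2-H6 forms. C7-O6 rises to a double bond and C9-O2 drops to a single bond. What is new in the product, `C[CH2:8][CH:9]([OH:2])ON[C:7](C)=[O:6]`? C7 is a carbonyl carbon bearing the methyl group and the nitrogen, and C9 bears the ethyl group, a hydroxyl group, its hydrogen and the chain oxygen. At the saddle point the reacting atoms C7, C8, C9, O2, H6 and O6 form a ring of six atoms. In this class one molecule passes through the saddle point; its barriers here are measured from the minimum at the reactant end of the path, at B3LYP-D3(BJ)/def2-SVP, on that level's own geometries and harmonic frequencies, the gas ideal at 1 atm, 298.15 K. From electronic to Gibbs free energy a barrier adds three changes: zero-point energy, thermal enthalpy, and entropy times minus the temperature. This step has an electronic barrier of 74.7 kcal/mol; in free energy it stands at 72.0 kcal/mol: a correction of -2.7 kcal/mol. In the 162 steps counted for this class the median correction is -2.6 kcal/mol, four in five from -4.0 kcal/mol to -1.5 kcal/mol; this step's correction lies inside that range. A margin of 1.4 kcal/mol around the electronic barrier less 2.6 kcal/mol took in at least four in five of these steps: keep it for a further step. Here: 74.7 kcal/mol less 2.6 kcal/mol leaves 72.1 kcal/mol, against 72.0 kcal/mol computed: 0.1 kcal/mol apart, inside the margin.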